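`C/[N:8]=[CH:7]/[O:4][c:1]1ccc(-c2ccncc2)cn1`

Note to self: C1-N8 and C1-O4 are the two bonds to track in `C/[N:8]=[CH:7]/[O:4][c:1]1ccc(-c2ccncc2)cn1>>C[N:8]([CH:7]=[O:4])[c:1]1ccc(-c2ccncc2)cn1`. C1-N8 forms and C1-O4 breaks, and the ring carbon C1 trades O4 for N8. In the same step, C7-N8 drops to a single bond and O4-C7 rises to a double bond.

The comparison partner is `C/[N:8]=[CH:7]/[O:4][c:1]1ccccn1>>C[N:8]([CH:7]=[O:4])[c:1]1ccccn1`. One change separates the two: the 4-pyridyl member carries its 4-pyridyl group on the ring carbon across from C1, and the hydrogen member has a hydrogen there. Everything else in the two drawings is identical: the methyl group on N8, the hydrogen on C7, the rest of the ring. The group stands on neither an atom that gains or loses a bond nor a neighbour of one.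

Open questions: does a group out there touch the barrier at all, and in which direction? How far have C1-O4 and C1-N8 come at the saddle point? Where does the step end?

Barrier comes up front. The level is ωB97M-V/def2-TZVP//B3LYP-D3(BJ)/def2-SVP in the gas phase, the energies are given in electronic energy and a barrier is counted from the reactant at its lowest located minimum, unless something else is named. Computed, the step shows a barrier of 38.7 kcal/mol in electronic energy above the reactant at its lowest located minimum at ωB97M-V/def2-TZVP//B3LYP-D3(BJ)/def2-SVP in the gas phase for the 4-pyridyl member. Beside it stands a barrier of 39.7 kcal/mol in electronic energy above the reactant at its lowest located minimum at ωB97M-V/def2-TZVP//B3LYP-D3(BJ)/def2-SVP in the gas phase for the hydrogen member. Side by side, the barrier in electronic energy above the reactant at its lowest located minimum at ωB97M-V/def2-TZVP//B3LYP-D3(BJ)/def2-SVP in the gas phase of the 4-pyridyl member lies 1.1 kcal/mol below that of the hydrogen member.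

Now the saddle point itself. Bond orders are Wiberg bond orders in the IAO basis and charges are IAO charges, at B3LYP-D3(BJ)/def2-SVP. C1 carries both changing bonds and stands across from the group. The next bond to ask about is C1-O4, then C1-N8. How far has each come? At the transition state of the hydrogen member, C1-O4 and C1-N8 are about equally far along. And where on the path does the saddle point stand? The transition state is central in both members. Setting the members next to each other, the two members are about the same in the mean share of their change in bond order that the two forming and breaking bonds have made, the charge on C1, the charge on O4, the charge on N8 and the synchronicity, all at the transition state.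

Where does the step end? The reaction energy in electronic energy between the reactant and the product, each at its lowest located minimum at ωB97M-V/def2-TZVP//B3LYP-D3(BJ)/def2-SVP in the gas phase for the hydrogen member, -22.1 kcal/mol, and that for the 4-pyridyl member, -21.9 kcal/mol, are about the same.

One more pair of barriers to keep in these notes: the step also shows a barrier of 39.0 kcal/mol in electronic energy above the reactant at its lowest located minimum at B3LYP-D3(BJ)/def2-SVP in the gas phase for the 4-pyridyl member. Its partner is a barrier of 40.0 kcal/mol in electronic energy above the reactant at its lowest located minimum at B3LYP-D3(BJ)/def2-SVP in the gas phase for the hydrogen member.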